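You asked which bonds change in this step, and the drawing answers first: `CCc1c([CH:2]=[O:5])[nH]c(C(=O)OCc2ccccc2)c1C.[FeH2:8]<-1<-2(<-[P](C)(C)CC[NH:7]1CC[P:3]2(C)C)<-[C-]#[O+]>>CCc1c([CH2:2][O-:5])[nH]c(C(=O)OCc2ccccc2)c1C.[FeH+:8]<-1<-2(<-[C-]#[O+])<-[P](C)(C)CC[NH:7]1CC[P:3]2(C)C`. As drawn, C2-H8a forms, and Fe8-H8a breaks. The change drawn is a hydride transfer from iron to a carbonyl carbon, which gives an ion pair. Before reading the metal, take one convention from the drawing: an arrow in the drawing is a bond whose two electrons come from the ligand. The source of the energies and geometries is OrbMol v2 (a neural network potential). Now look at the iron centre. The ligands on Fe8 at the start include carbon monoxide and an amine pincer with two dimethylphosphino arms. Fe8 also holds H8a and H8b directly, and N7 carries H7, with an ethylene bridge joining N7 to each phosphorus. The other partner is a pyrrole ring bearing an ethyl group, a methyl group, a benzyl ester and an aldehyde group, whose carbon is C2 and whose oxygen is O5. At the start the two molecules form one complex. The drawing still leaves some questions open. Does H8a part from Fe8 entirely? At the end H8a still bridges to Fe8, a contact that is not drawn. What does H7 do on N7? H7 stays on N7, and at the end it holds O5 in an ion pair, and its own move was not followed. Which spin state applies? All three points were computed with paired spins, as a singlet. Now for the shape at the three points. Bond lengths at the start and the end are left out, as too few were checked. Start with the hydrogen in transit: C2-H8a is 1.61 Å at the top of the barrier, and at the top of the barrier Fe8-H8a stands at 1.65 Å. Then turn to the oxygen: O5-C2 stands at 1.26 Å at the top of the barrier, and O5···H7 comes to 1.84 Å at the top of the barrier. The remaining atoms complete the picture. N7-H7 stands at 1.03 Å at the top of the barrier, and at the top of the barrier Fe8-H8b comes to 1.55 Å. Fe8-N7 is 2.07 Å at the top of the barrier, and Fe8-P3 is 2.19 Å at the top of the barrier. Now the energies. OrbMol v2 imitates ωB97M-V/def2-TZVPD; a small network trained at that level on similar steps corrected its electronic energies. Zero-point energy is not part of the electronic energies, while a hydrogen moves in this step. Numbers mean gas-phase electronic energy, measured from the starting minimum. The step has to climb a 4.7 kcal/mol barrier. The start is one located arrangement of the partners, in one conformer, which need not be the lowest. The end lies at 0.4 kcal/mol against the start, which counts as level. This is one step of the cycle, from a complex treated as formed.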